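`Clc1ccc([C:9]#[N+:5][S-:6])cc1.CO[C:4]#[CH:7]`

I start with what is drawn. C9 carries the chlorophenyl ring and is bonded to N5. N5 is bonded to S6. N5 bears the formal plus charge and S6 the formal minus charge. The chlorine sits on the ring carbon opposite C9, and no bond to it is on my list of changes. On the other molecule, C4 carries the methoxy group through its oxygen. C7 carries one hydrogen. C4 and C7 are joined by a triple bond, and C9 and N5 are joined by a triple bond too. Here is the reaction: `Clc1ccc([C:9]#[N+:5][S-:6])cc1.CO[C:4]#[CH:7]>>CO[c:4]1[s:6][n:5][c:9](-c2ccc(Cl)cc2)[cH:7]1`. The step drawn here, read from left to right, is a 1,3-dipolar cycloaddition of a nitrile sulfide to an alkyne.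

Now I read the right side atom by atom. S6 is joined to C4, C4 to C7, C7 to C9, C9 to N5, and N5 back to S6. The product holds a five-membered ring. I count two bonds that form, C9-C7 and S6-C4. So S6 and C9 each gain a new partner, and C4 and C7 are those partners. The methoxy group stays on C4, next to S6. The chlorophenyl ring stays on C9, next to N5. The hydrogen stays on C7, between C4 and C9. That settles the connectivity. What remains open cannot be read off a drawing.

I need my terms before any numbers. For the energies, energies are given in electronic energy at B3LYP-D3(BJ)/def2-SVP in the gas phase, unless something else is named, and a barrier is counted from the complex of the two partners. The bond orders are of Wiberg's kind, in the IAO basis and the charges are IAO charges.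

How high is the barrier? The calculation gives a barrier of 15.9 kcal/mol in electronic energy above the complex of the two partners at B3LYP-D3(BJ)/def2-SVP in the gas phase. Right beside it stands a barrier of 17.3 kcal/mol in electronic energy above the complex of the two partners at ωB97M-V/def2-TZVP//B3LYP-D3(BJ)/def2-SVP in the gas phase.

Where does the transition state lie? The transition state comes at 22% of the stretch of the path in which the bonds change. Judged by how far the bond changes have come, the transition state is early.

I now look at C9-C7 and S6-C4. In the calculation, at 26% of the stretch of the path in which the bonds change the electronic energy at B3LYP-D3(BJ)/def2-SVP in the gas phase is 15.7 kcal/mol above the complex of the two partners, with C9-C7 at 2.29 Å (bond order 0.26), S6-C4 at 2.69 Å (0.24).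

Do these two bonds change together or one after the other? At the transition state, S6-C4 and C9-C7 are about equally far along. Along the path the bonds change in one stage. Taking each bond on its own, C9-C7 reaches half of its change at 45% of the stretch of the path in which the bonds change, and S6-C4 reaches half of its change at 48% of that stretch.

I look again at C9-C7 and S6-C4. On the computed path, at 98% of the stretch of the path in which the bonds change the electronic energy at B3LYP-D3(BJ)/def2-SVP in the gas phase is 62.6 kcal/mol below the complex of the two partners, with C9-C7 at 1.48 Å (bond order 1.18), S6-C4 at 1.89 Å (1.04).

At 98% of that stretch the path is not yet at its end: the energy there lies 16.5 kcal/mol above the minimum at the product end of the path. The step has a reaction energy in electronic energy between the minima at the two ends of the path at B3LYP-D3(BJ)/def2-SVP in the gas phase that comes to -79.1 kcal/mol. This step's reaction energy is better taken from ωB97M-V/def2-TZVP, which on the same geometries gives -87.7 kcal/mol.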